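`[Pd+:2]<-1<-2(<-[CH2:3]=[CH2:1]2)(<-[P:6](C)(c2ccccc2[P:4]1(C)C)C)[c:5]1cc2c(cc1)C(=O)C(c1ccsc1)=[N+]2[O-]`

Start with what both sides of this step share: Pd2 sits on P4 and P6 throughout, each phosphorus keeps its methyl groups and its place on a benzene ring, and the aryl group keeps its fused ring, with the ketone, the nitrone and the thienyl group on it. Here is the step: `[Pd+:2]<-1<-2(<-[CH2:3]=[CH2:1]2)(<-[P:6](C)(c2ccccc2[P:4]1(C)C)C)[c:5]1cc2c(cc1)C(=O)C(c1ccsc1)=[N+]2[O-]>>[Pd+:2]<-12<-3(<-[cH]4c5c(C(=O)C(c6ccsc6)=[N+]5[O-])cc[c:5]34[CH2:1][CH2:3]2)<-[P:4](C)(c2c([P:6]1(C)C)cccc2)C`. What sits on the metal? In the starting complex Pd2 holds bis(dimethylphosphino)benzene. Beside that chelate, Pd2 holds the aryl group through C5 and the ethene through C1 and C3. The whole is a cation with one charge, treated without a counterion. The step is the shift of an aryl carbon from cationic palladium to a bound alkene. In the drawing C5-C1 forms while Pd2-C1 breaks, Pd2-C5 loosens, Pd2-C3 goes from a dative to a single bond and C3-C1 drops from a double to a single bond. Both energies and geometries were obtained with a neural network potential named OrbMol v2. At the start C5 stands across Pd2 from P4, at the end C3 from P6, and no rearranged form was calculated. The other steps of the cycle were not calculated. At the start the alkene already lies near the plane of the other ligands, and the cost of turning it from an upright form is not counted. At the end the ring that moved is held side-on by Pd2, through C5 and a neighbouring carbon, drawn as two arrows.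

The forecaster was given the drawing, the kind of step, the method and a note on the starting form, and no number. The forecaster began with the chelate, whose rigid frame, strong donation and tight bite angle held the aryl group and the alkene side by side, and it took the phosphorus opposite C5 to leave that bond somewhat long and ready to react. An alkene already lying in place needed little rotation, which it judged worth a small trim to the barrier, though the start remained a true minimum. The positive charge, it reasoned, made the alkene a good acceptor, and an aryl group migrated readily, its pi system leaning toward C1 during the shift. Against that stood the ketone and nitrone ring, which drew electrons from C5 and made it a poorer migrating group, while the methyl groups on phosphorus added little push, and the forecaster settled on a moderate barrier. At the saddle point it pictured Pd2, C5, C1 and C3 drawn into one compact ring, with the new bond still clearly unformed and the aryl group only a little stretched from the metal, staying attached as it swung across. For the overall energy, the forecaster judged that a carbon-carbon sigma bond replacing the alkene pi bond counted strongly in favour, but that the lost alkene donation was only partly recovered by the side-on hold of the arene, leaving a clear net release of energy.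

Now turn to the results. What happens to the forming bond? At the saddle point C5-C1 comes to 2.03 Å; it is 2.72 Å in the first minimum and 1.52 Å in the second minimum. On C5-C1 at the saddle point the forecaster gave 2.00 Å, which is 0.03 Å too short. And the aryl group on the metal? Pd2-C5 goes from 2.06 Å in the first minimum to 2.14 Å at the saddle point. On Pd2-C5 at the saddle the forecaster offered 2.13 Å, which is 0.01 Å too short. What about the ethene carbons? Pd2-C1 measures 2.30 Å in the transition state, against 2.34 Å in the first minimum and 2.76 Å in the second minimum. C3-C1 runs from 1.35 Å through 1.43 Å in the transition state to 1.53 Å. At the saddle point Pd2-C3 is 2.11 Å, in the second minimum 2.07 Å. And the phosphorus atoms? In the first minimum Pd2-P4 is 2.34 Å, at the transition state 2.27 Å, in the second minimum 2.21 Å. Pd2-P6 is 2.26 Å in the first minimum, 2.30 Å at the saddle point and 2.36 Å in the second minimum.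

Now you can price the step. OrbMol v2 imitates ωB97M-V/def2-TZVPD, and a small network trained at that level on similar steps corrected its electronic energies. What does the climb cost? Values are gas-phase electronic energy, measured from the starting form. You pay a barrier that comes to 10.4 kcal/mol. A single initial conformer lies behind the barrier. The guess of 16.0 kcal/mol for the barrier lay 5.6 kcal/mol too high. The same pass also carries a barrier of 27.9 kcal/mol for the way back. And where does the step end? Counted from the start, the final form is 17.5 kcal/mol lower. The guess for the end minus the start, -15.0 kcal/mol, ended up 2.5 kcal/mol too high.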